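`O=[C:3]=[CH:9]C(F)(F)F.CC(C)(C)OC[CH:8]=[O:2]>>CC(C)(C)OC[C@@H:8]1[C@H:9](C(F)(F)F)[C:3](=O)[O:2]1`

`O=[C:3]=[CH:9]F.CC(C)(C)OC[CH:8]=[O:2]>>CC(C)(C)OC[C@H:8]1[C@@H:9](F)[C:3](=O)[O:2]1`

The two reactions drawn here belong to one class: read from left to right, each is a [2+2] cycloaddition of a ketene with a carbonyl compound to a beta-lactone.

The single change between the two structures stands on C9 of the ketene: the trifluoromethyl member carries a trifluoromethyl group there, the fluoro member a fluorine atom. In each ketene C9 also bears one hydrogen and is joined by a double bond to C3, and C3 holds a terminal oxygen by a second double bond. The partner is the same molecule in both reactions, tert-butoxyacetaldehyde: an aldehyde whose carbonyl carbon C8 is double-bonded to O2 and carries one hydrogen and a methylene group, and that methylene group is linked through an ether oxygen to a tert-butyl group. Two bonds form in both members: C9-C8 joins the substituted carbon of the ketene to the aldehyde carbon, and C3-O2 joins the central carbon of the ketene to the aldehyde oxygen. No bond is drawn as breaking. C9-C3 drops to a single bond, and C8-O2 drops to a single bond. The varied group sits directly on C9, a reacting atom that gains a new bond, and it stays there in the product. Each product is a beta-lactone, with a four-membered ring. The ring runs through C8, C9, C3 and O2; C3 keeps its terminal oxygen as a carbonyl group, C9 holds the varied group and one hydrogen, and C8 holds the methylene group with its tert-butyl ether.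

Gaps of 1.0 kcal/mol or less are left uncalled; a barrier means, for both members, the height above the separated molecules; every barrier below is an electronic energy in the gas phase; no structure is optimised anew for either level: the geometries are those of B3LYP-D3(BJ)/def2-SVP. For the trifluoromethyl member the barrier at B3LYP-D3(BJ)/def2-SVP is 18.4 kcal/mol, for the fluoro member it is 6.6 kcal/mol; between the two lies a gap of 11.8 kcal/mol, the fluoro member being the lower. The trifluoromethyl member's barrier stands at 23.2 kcal/mol and the fluoro member's at 10.9 kcal/mol at ωB97M-V/def2-TZVP; between the two lies a gap of 12.3 kcal/mol, the fluoro member being the lower. The trifluoromethyl member's barrier moves by +4.8 kcal/mol from B3LYP-D3(BJ)/def2-SVP to ωB97M-V/def2-TZVP, the fluoro member's by +4.3 kcal/mol; the gap, the fluoro member's barrier less the trifluoromethyl member's, goes from -11.8 kcal/mol to -12.3 kcal/mol: a move of 0.5 kcal/mol. With 461 pairs of 357 reactions of this class counted, barriers move by 4.7 kcal/mol in the median, gaps by 0.7 kcal/mol, each taken without its sign; in eight of ten pairs the gap moves by 1.5 kcal/mol at most; where the gap is called at B3LYP-D3(BJ)/def2-SVP, in 338 pairs, the order holds at ωB97M-V/def2-TZVP in 306, turns in 4 and is too close to call in 28; this pair is among those counted. When a further pair of the class is taken up, the gap at ωB97M-V/def2-TZVP is estimated as the gap at B3LYP-D3(BJ)/def2-SVP, plus or minus 1.5 kcal/mol in eight cases of ten; the barriers themselves move at least twice as far: 4.7 kcal/mol in the median against 0.7 kcal/mol; none of these numbers says how accurate either level is. The gap of this pair moves by 0.5 kcal/mol, which lies within the 1.5 kcal/mol that covers eight cases of ten; the pair's order holds: the fluoro member has the lower barrier at B3LYP-D3(BJ)/def2-SVP and at ωB97M-V/def2-TZVP.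

How often such an estimate holds was counted on some computed cases of the class; for further cases it may hold less often.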